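In `O=[S@:9]1[O:7][CH2:8][CH:1]=[CH:6][C@@H:2]1c1ccc(Br)cc1>>O=[S:9]=[O:7].Brc1ccc(/[CH:2]=[CH:6]\[CH:1]=[CH2:8])cc1`, C2 carries a para-bromophenyl group and one hydrogen and is bonded to S9 and to the alkene carbon C6, while C8 is a methylene carbon bonded to O7 and to the alkene carbon C1. The step drawn here, read from left to right, is a retro-hetero-Diels-Alder loss of sulfur dioxide from a sultine to a diene. The reactant `O=[S@:9]1[O:7][CH2:8][CH:1]=[CH:6][C@@H:2]1c1ccc(Br)cc1` is a six-membered ring made up of S9, O7, C8, C1, C6 and C2, with a double bond between C1 and C6. S9 stands between C2 and O7 and also carries an unlabelled oxygen, doubly bonded and outside the ring. C1 and C6 each bear one hydrogen, and the aryl group on C2 is the one substituent on the carbon part of the ring. S9 and C2 are drawn as stereocentres. Two bonds of the ring break, C2-S9 and C8-O7, and these breaks release S9 and O7 as one unit. That unit is sulfur dioxide, `O=[S:9]=[O:7]`, in which O7-S9 rises to a double bond beside the sulfur-oxygen double bond of the reactant. The four carbons C2, C6, C1 and C8 remain as the open-chain diene `[CH2:8]=[CH:1]/[CH:6]=[CH:2]\c1ccc(Br)cc1`: C2-C6 and C1-C8 rise to double bonds, and C6-C1 drops to a single bond. C8 is now a terminal methylene, and the C2-C6 double bond is drawn with the aryl group and C1 on the same side. The geometries come from B3LYP-D3(BJ)/def2-SVP; the barriers, electronic energies in the gas phase, count from the reactant at its lowest located minimum. The path computed for this step runs through the endo saddle point. From B3LYP-D3(BJ)/def2-SVP to ωB97M-V/def2-TZVP this step's barrier goes from 22.6 kcal/mol to 28.7 kcal/mol: by +6.1 kcal/mol. Its class, 82 steps computed alike, has a median of +5.3 kcal/mol for that change, with eight of ten from +3.5 kcal/mol to +8.0 kcal/mol: this step lies inside that span. A next step of this class computed alike: its barrier at B3LYP-D3(BJ)/def2-SVP plus the class's median, give or take 2.7 kcal/mol, is what to expect at ωB97M-V/def2-TZVP: it held in eight of ten or more of these steps. This step's own sum, 27.9 kcal/mol, misses its barrier at ωB97M-V/def2-TZVP by 0.8 kcal/mol: within the allowance; without the median added the miss is 6.1 kcal/mol; this step is one of the 82 steps counted.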